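Look at what sits on the reacting atoms in `Fc1ccc([C@H:6]([CH:5]=[CH2:4])[O:2][C:1](C(F)(F)F)=[NH:8])cc1>>Fc1ccc(/[CH:6]=[CH:5]/[CH2:4][NH:8][C:1](C(F)(F)F)=[O:2])cc1`. C6 carries a fluorinated aryl ring, the oxygen O2 and the vinyl group made of C5 and C4. C1 carries the trifluoromethyl group and is joined to O2. N8 has one hydrogen and a double bond to C1.

The step drawn here, read from left to right, is a [3,3]-sigmatropic rearrangement of an allylic imidate to an amide (the Overman type).

N8-C4 forms and O2-C6 breaks. In the same step C1-O2 rises to a double bond and N8-C1 drops to a single bond, while C6-C5 rises to a double bond and C5-C4 drops to a single bond. At the transition state the reacting atoms form a ring of six atoms, a chair.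

The forecaster reasoned that no charge separation would be needed. The barrier should then reflect the cost of distorting the two pi systems and of stretching the carbon-oxygen bond. The aryl ring on C6 should help by stabilizing partial positive character at that carbon. The forecaster thought that the trifluoromethyl group would make N8 less basic and would also lower the energy of the carbon-nitrogen pi system. The forecaster judged its net effect on the barrier to be modest. The forecaster also expected a downhill reaction on two counts. The amide arrangement should be much more stable than the imidate arrangement. The product alkene should also gain by being conjugated with the aryl ring and by being internal and trans.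

Now for the climb itself. For all that follows, barriers are counted from the reactant at its lowest located minimum; unless something else is named they are given in electronic energy, in the gas phase, at ωB97M-V/def2-TZVP//B3LYP-D3(BJ)/def2-SVP. The calculation gives a barrier in electronic energy above the reactant at its lowest located minimum at ωB97M-V/def2-TZVP//B3LYP-D3(BJ)/def2-SVP in the gas phase that comes to 32.7 kcal/mol.

The blind forecast of 27.0 kcal/mol for the barrier in electronic energy above the reactant at its lowest located minimum at ωB97M-V/def2-TZVP//B3LYP-D3(BJ)/def2-SVP in the gas phase came out 5.7 kcal/mol too low.

The path also has a starting point of its own, the minimum reached by going down from the saddle point toward the reactant side. Read that way, the step has a barrier in electronic energy above the minimum at the reactant end of the path at ωB97M-V/def2-TZVP//B3LYP-D3(BJ)/def2-SVP in the gas phase that comes to 32.5 kcal/mol.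

Next come other methods on the same structures. Side by side, the barrier in electronic energy above the reactant at its lowest located minimum in the gas phase, always with the saddle point and the minima on both sides as optimised at B3LYP-D3(BJ)/def2-SVP, comes to 26.7 kcal/mol at B3LYP-D3(BJ)/def2-SVP, 24.3 kcal/mol at B3LYP-D3(BJ)/def2-TZVP, 34.5 kcal/mol at M06-2X/def2-TZVP and 32.7 kcal/mol at ωB97M-V/def2-TZVP. Two shifts can be read from these figures. In electronic energy in the gas phase, the change from B3LYP-D3(BJ)/def2-SVP to B3LYP-D3(BJ)/def2-TZVP//B3LYP-D3(BJ)/def2-SVP lowers the barrier, counted from the reactant at its lowest located minimum, by 2.4 kcal/mol. In the second case, in electronic energy in the gas phase, the change from B3LYP-D3(BJ)/def2-SVP to M06-2X/def2-TZVP//B3LYP-D3(BJ)/def2-SVP raises the barrier, counted from the reactant at its lowest located minimum, by 7.8 kcal/mol.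

The step ends at the amide `O=C(NC/C=C/c1ccc(F)cc1)C(F)(F)F`, with a reaction energy of -18.7 kcal/mol in electronic energy between the minima at the two ends of the path at ωB97M-V/def2-TZVP//B3LYP-D3(BJ)/def2-SVP in the gas phase. The same path also carries a reaction energy of -22.9 kcal/mol in electronic energy between the minima at the two ends of the path at B3LYP-D3(BJ)/def2-SVP in the gas phase. A further count gives a reaction energy of -18.5 kcal/mol in electronic energy between the separate, relaxed molecules of the two sides at ωB97M-V/def2-TZVP//B3LYP-D3(BJ)/def2-SVP in the gas phase.

The blind forecast of -22.0 kcal/mol for the reaction energy in electronic energy between the separate, relaxed molecules of the two sides at ωB97M-V/def2-TZVP//B3LYP-D3(BJ)/def2-SVP in the gas phase came out 3.5 kcal/mol too low.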